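Two new bonds have to be made in `C[N:9]=[N+:3]=[N-:2].Clc1ccc(C[C:1]#[CH:7])cc1>>C[n:9]1[n:3][n:2][c:1](Cc2ccc(Cl)cc2)[cH:7]1`: N9-C7 and N2-C1. None of the bonds between the reacting atoms breaks. The azide `C[N:9]=[N+:3]=[N-:2]` brings the chain of N9, N3 and N2, with the methyl group on N9, and the alkyne `[CH:7]#[C:1]Cc1ccc(Cl)cc1` brings C1 and C7, with the methylene group and its chlorinated benzene ring on C1 and a hydrogen on C7. N9-N3 and N3-N2 are drawn as double bonds in the azide and C7-C1 as a triple bond in the alkyne, and all three stand as ring bonds in the five-membered ring of the product `Cn1cc(Cc2ccc(Cl)cc2)nn1`. As drawn, from left to right, this step is a 1,3-dipolar cycloaddition of an azide to an alkyne.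

The saddle point and the minima on both sides were optimised at B3LYP-D3(BJ)/def2-SVP. At the saddle point the reacting atoms N9, N3, N2, C1 and C7 form a ring of five atoms. Every other level named here is a single point on those geometries. How high is the barrier of this step? What do the other levels give for this same saddle point, and how far does each stand from the geometry's own level?

The level is B3LYP-D3(BJ)/def2-SVP in the gas phase, the energies are given in electronic energy and a barrier is counted from the separated molecules, unless something else is named. The climb to the saddle point comes out as a barrier of 14.4 kcal/mol at B3LYP-D3(BJ)/def2-SVP in the gas phase, in electronic energy, above the separated molecules. The first single point keeps the basis set and leaves out the dispersion term. Its result is a barrier of 19.4 kcal/mol at B3LYP/def2-SVP//B3LYP-D3(BJ)/def2-SVP in the gas phase, in electronic energy, above the separated molecules. Two levels then share one functional and differ in basis set. The first of this pair yields a barrier of 19.9 kcal/mol at M06-2X/6-311+G(d,p)//B3LYP-D3(BJ)/def2-SVP in the gas phase, in electronic energy, above the separated molecules. The second of the pair yields a barrier of 22.5 kcal/mol at M06-2X/def2-TZVP//B3LYP-D3(BJ)/def2-SVP in the gas phase, in electronic energy, above the separated molecules. Two levels with other functionals remain. One of them arrives at a barrier of 17.2 kcal/mol at PBE0-D3(BJ)/def2-TZVP//B3LYP-D3(BJ)/def2-SVP in the gas phase, in electronic energy, above the separated molecules. The other arrives at a barrier of 19.9 kcal/mol at ωB97X-D/6-311+G(d,p)//B3LYP-D3(BJ)/def2-SVP in the gas phase, in electronic energy, above the separated molecules.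

Now the other end of the path, where the ring of the product is closed. The optimised minima come out with a -76.3 kcal/mol reaction energy at B3LYP-D3(BJ)/def2-SVP in the gas phase, in electronic energy, between the separate, relaxed molecules of the two sides. The single point that leaves out the dispersion term has a -71.0 kcal/mol reaction energy at B3LYP/def2-SVP//B3LYP-D3(BJ)/def2-SVP in the gas phase, in electronic energy, between the separate, relaxed molecules of the two sides. The pair with the shared functional comes to a -75.6 kcal/mol reaction energy at M06-2X/6-311+G(d,p)//B3LYP-D3(BJ)/def2-SVP in the gas phase, in electronic energy, between the separate, relaxed molecules of the two sides for its first member. Its second member comes to a -72.5 kcal/mol reaction energy at M06-2X/def2-TZVP//B3LYP-D3(BJ)/def2-SVP in the gas phase, in electronic energy, between the separate, relaxed molecules of the two sides. The next single point stands at a -79.1 kcal/mol reaction energy at PBE0-D3(BJ)/def2-TZVP//B3LYP-D3(BJ)/def2-SVP in the gas phase, in electronic energy, between the separate, relaxed molecules of the two sides. The remaining one stands at a -77.3 kcal/mol reaction energy at ωB97X-D/6-311+G(d,p)//B3LYP-D3(BJ)/def2-SVP in the gas phase, in electronic energy, between the separate, relaxed molecules of the two sides.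

The barriers can now be set against the geometry's own level, in the same order. For the dispersion term, at B3LYP-D3(BJ)/def2-SVP, in electronic energy, the D3(BJ) dispersion term lowers the barrier, counted from the separated molecules, by 5.0 kcal/mol. For the first of the pair named above, with B3LYP-D3(BJ)/def2-SVP as the reference, M06-2X/6-311+G(d,p)//B3LYP-D3(BJ)/def2-SVP gives a barrier, counted from the separated molecules, that is 5.5 kcal/mol higher, in electronic energy in the gas phase. For the second of that pair, with B3LYP-D3(BJ)/def2-SVP as the reference, M06-2X/def2-TZVP//B3LYP-D3(BJ)/def2-SVP gives a barrier, counted from the separated molecules, that is 8.1 kcal/mol higher, in electronic energy in the gas phase. Two levels are left to place. For the next of them, with B3LYP-D3(BJ)/def2-SVP as the reference, PBE0-D3(BJ)/def2-TZVP//B3LYP-D3(BJ)/def2-SVP gives a barrier, counted from the separated molecules, that is 2.8 kcal/mol higher, in electronic energy in the gas phase. For the remaining one, with B3LYP-D3(BJ)/def2-SVP as the reference, ωB97X-D/6-311+G(d,p)//B3LYP-D3(BJ)/def2-SVP gives a barrier, counted from the separated molecules, that is 5.5 kcal/mol higher, in electronic energy in the gas phase.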